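In `COC(=O)[c:8]1[n:9][n:1][n:4](-c2ccc(Br)cc2)[n:5]1` the ester group sits on C8 and the bromophenyl ring on N4. N5 lies between these two atoms, and N9 and N1 complete the five-membered ring. The ring holds four nitrogen atoms and one carbon atom. The step as drawn is `COC(=O)[c:8]1[n:9][n:1][n:4](-c2ccc(Br)cc2)[n:5]1>>COC(=O)[C:8]#[N+:5][N-:4]c1ccc(Br)cc1.[N:9]#[N:1]`. As drawn, from left to right, this step is a loss of dinitrogen from a 2,5-disubstituted tetrazole to a nitrile imine.

Two ring bonds break, C8-N9 and N4-N1. N9 and N1 leave as dinitrogen, and the other fragment keeps the ester group on C8 and the bromophenyl ring on N4, with N5 between them.

From the structures, the barrier would have to pay for two broken ring bonds and would be repaid only in part by the triple bond of dinitrogen. The forecaster reasoned that the bromophenyl ring could take up negative charge developing on N4. It expected N4-N1 to loosen cheaply as a weak nitrogen-nitrogen single bond. C8-N9 should be the stronger bond, and its cleavage should be coupled to building the triple bond to N5. So the forecaster expected N4-N1 to change before C8-N9. Both bonds should need stretching before dinitrogen could depart, so the forecaster judged the transition state central. The forecaster assumed a single saddle with no intermediate, and it concluded that the path would run in one stage.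

The question along the path is what these two bonds do, and at what cost in energy. What follows is electronic energy at B3LYP-D3(BJ)/def2-SVP in the gas phase wherever nothing else is named, with each barrier counted from the minimum at the reactant end of the path. Bond orders are Wiberg bond orders in the IAO basis and charges are IAO charges.

Do C8-N9 and N4-N1 change together or one after the other? N4-N1 is half changed at 24% of the stretch of the path in which the bonds change, and C8-N9 is half changed at 66% of that stretch. The blind forecast that N4-N1 would change before C8-N9 along the path holds: along the path C8-N9 lags behind N4-N1.

How many stages does the path run through? The forecast that the path would run in one stage does not hold: the path runs in two stages through a single transition state, with no minimum between them.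

Where does the transition state lie? The transition state lies at 71% of the stretch of the path in which the bonds change. For C8-N9 and N4-N1, 71% into the stretch of the path in which the bonds change, the electronic energy at B3LYP-D3(BJ)/def2-SVP in the gas phase stands at 35.1 kcal/mol above the minimum at the reactant end of the path; C8-N9 is 1.79 Å long (bond order 0.49), N4-N1 is 2.38 Å long (0.20). The blind forecast that the transition state would be central does not hold: judged by how far the bond changes have come at the transition state, 74% on average (under 40% early, over 60% late), the transition state is late; the per cent of the stretch says where it lies on the way, which is another measure.

How high is the barrier? The calculation gives a barrier of 44.0 kcal/mol in electronic energy above the minimum at the reactant end of the path at ωB97M-V/def2-TZVP//B3LYP-D3(BJ)/def2-SVP in the gas phase. The path itself has a barrier of 35.1 kcal/mol in electronic energy above the minimum at the reactant end of the path at B3LYP-D3(BJ)/def2-SVP in the gas phase. The blind forecast of 40.0 kcal/mol for the barrier in electronic energy above the minimum at the reactant end of the path at B3LYP-D3(BJ)/def2-SVP in the gas phase was 4.9 kcal/mol too high.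

Then C8-N9 and N4-N1 once more: 100% into the stretch of the path in which the bonds change, the electronic energy at B3LYP-D3(BJ)/def2-SVP in the gas phase stands at 25.0 kcal/mol above the minimum at the reactant end of the path; C8-N9 is 2.37 Å long (bond order 0.08), N4-N1 is 2.56 Å long (0.06). The point at 100% of that stretch is not the path's end: its energy stands 10.8 kcal/mol above the minimum at the product end of the path. The step has a reaction energy in electronic energy between the minima at the two ends of the path at B3LYP-D3(BJ)/def2-SVP in the gas phase that comes to 14.2 kcal/mol.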